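The forecaster can see the drawn structures, the bonds that change, the level and the medium, and it can see no number from the calculation. We put the same reaction on the board: `[NH:7]=[CH2:4].CC[C:1](=[NH:9])[CH2:8]C>>CC[C:1]#[N:9].C[CH2:8][CH2:4][NH2:7]`. Partner A is `CC[C:1](=[NH:9])[CH2:8]C`, which bears C1, H9, C8 and N9, and partner B is `[CH2:4]=[NH:7]`, which bears C4 and N7.

Let us read the drawing slowly. In partner A the carbon C1 carries two ethyl groups, C8 being the methylene end of one of them, and C1 is doubly bonded to N9, which carries H9. In partner B, C4 is doubly bonded to N7. On the product side, C1 and N9 stand in a triple bond and keep one ethyl group, while C8 is now bonded to C4 and the former H9 to N7. Two bonds form, C4-C8 and N7-H9. Two bonds break, C8-C1 and H9-N9. C1-N9 rises to a triple bond and C4-N7 drops to a single bond. Walking round C1, C8, C4, N7, H9 and N9 brings us back to C1, so the reacting atoms form a ring of six.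

The forecaster reasoned that this would be a concerted group transfer through that ring. It thought that breaking a carbon-carbon single bond in this way would be costly. It argued that C8 would have to be partly bonded to two carbons at once, and that carbon would handle such a three-centre arrangement poorly. The forecaster concluded that the carbon migration would set the barrier, and it guessed a figure for that barrier. The forecaster pictured H9 roughly midway between the two nitrogens, and it guessed a length for H9-N9 and one for N7-H9. With the carbon-carbon bonds partly made and partly broken, the transition state should sit centrally between reactants and products.

Now we turn to the calculation and begin with the energy of the whole step. Energies are given in electronic energy at B3LYP-D3(BJ)/def2-SVP in the gas phase, unless something else is named, and a barrier is counted from the separated molecules. Across the step the calculation has a reaction energy in electronic energy between the separate, relaxed molecules of the two sides at B3LYP-D3(BJ)/def2-SVP in the gas phase that comes to -14.5 kcal/mol.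

Then comes the climb to the saddle point, which we take in three readings. One reading is a barrier of 70.5 kcal/mol in electronic energy above the separated molecules at M06-2X/def2-TZVP//B3LYP-D3(BJ)/def2-SVP in the gas phase. A second is a barrier of 73.2 kcal/mol in electronic energy above the separated molecules at ωB97M-V/def2-TZVP//B3LYP-D3(BJ)/def2-SVP in the gas phase. The third, our home figure, is a barrier of 63.5 kcal/mol in electronic energy above the separated molecules at B3LYP-D3(BJ)/def2-SVP in the gas phase. The blind forecast of 48.0 kcal/mol for the barrier in electronic energy above the separated molecules at B3LYP-D3(BJ)/def2-SVP in the gas phase came out 15.5 kcal/mol too low.

What pays for that climb? We split the saddle point into its two distorted partners. The 112.1 kcal/mol of electronic energy to distort partner A, the 5.7 kcal/mol of electronic energy to distort partner B and the electronic interaction energy of -54.3 kcal/mol between them add up to the barrier of 63.5 kcal/mol in electronic energy above the separated molecules at B3LYP-D3(BJ)/def2-SVP in the gas phase. Turning to the frontier orbitals of the two partners, the gap from the HOMO of partner B to the LUMO of partner A at B3LYP-D3(BJ)/def2-SVP, 7.5 eV, is larger than the gap from the HOMO of partner A to the LUMO of partner B at B3LYP-D3(BJ)/def2-SVP, 6.4 eV.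

Now the ring itself, beginning with the carbon that moves. For the bond it leaves we read a C8-C1 distance of 1.52 Å at the reactant end of the path and then a C8-C1 distance of 2.15 Å at the transition state. Beside it stands a C4-C8 distance of 2.45 Å, with a C4-C8 distance of 1.54 Å at the product end of the path to reach.

Next the hydrogen, which we follow between the two nitrogens. At N9 the path begins with an H9-N9 distance of 1.03 Å at the reactant end of the path and comes to an H9-N9 distance of 1.55 Å at the transition state. The forecast of 1.25 Å for H9-N9 came out 0.30 Å too short. On the other side of H9 the saddle point has an N7-H9 distance of 1.10 Å. The forecast of 1.35 Å for N7-H9 came out 0.25 Å too long.

We need one convention for the last stretch of the board: the charges are IAO charges and the bond orders are of Wiberg's kind, in the IAO basis. Charge has moved between the partners: partner A has taken up 0.12 e of charge at the transition state, and partner B has given up 0.12 e of charge at the transition state. Among the forming bonds, C4-C8 has covered 32% of the way to its product bond order at the transition state, and N7-H9 has covered 72% of the way to its product bond order. Among the breaking bonds, C8-C1 has covered 58% of the way to its product bond order, and H9-N9 has covered 75% of the way to its product bond order. Over the ring, the four forming and breaking bonds have made 59% of their change in bond order on average. On the place of the saddle point along the path, the blind forecast that the transition state would be central holds: the saddle point is central.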